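Hydrogens alone surround boron and nitrogen in the amine borane, and the aldehyde carbon carries one hydrogen and a methylene group that leads on to a methyl carbonate: `[BH3-:1][NH3+:8].COC(=O)OC[CH:9]=[O:6]>>[BH2:1][NH2:8].COC(=O)OC[CH2:9][OH:6]`. As drawn, from left to right, this step is a transfer of two hydrogens from an amine borane to a carbonyl group. In the amine borane, B1 is joined to N8, and each of these two atoms bears three hydrogens. H1 is one of the three on B1, and H8 is one of the three on N8. As drawn, B1 carries a formal negative charge and N8 a formal positive charge. The second molecule is an aldehyde, and its reacting atoms are C9 and O6, joined by a double bond. O6 is a terminal oxygen with no other atom on it. The methylene carbon on C9 is bonded through an oxygen to the carbonate carbon, which has its own double bond to oxygen and also a methoxy group. Neither molecule holds a ring. None of the bonds of the carbonate group changes in this step. Two bonds break, B1-H1 and H8-N8, and two bonds form, H1-C9 and H8-O6. H1 thus passes from boron to carbon, and H8 passes from nitrogen to oxygen. C9-O6 drops to a single bond. What is new on the right is an alcohol: C9 now bears two hydrogens, the former H1 among them, and O6 bears the former H8 as a hydroxyl group. B1 and N8 now bear two hydrogens each, and the drawing gives neither of them a formal charge. Both barriers are electronic energies in the gas phase, counted from the complex of the two partners, on geometries from B3LYP-D3(BJ)/def2-SVP. Counted from the separated molecules this step's barrier at B3LYP-D3(BJ)/def2-SVP is negative, -4.3 kcal/mol: the two first bind to a complex 14.7 kcal/mol below them, and the saddle point still lies below where they started; so the barriers here count from that complex. Keep basis-set superposition in mind: with a double-zeta basis, partners that sit close use each other's basis functions, so the complex and the saddle point both come out a few kcal/mol too low relative to the separated molecules. The barrier of this step: 10.4 kcal/mol at B3LYP-D3(BJ)/def2-SVP; 11.8 kcal/mol at B3LYP-D3(BJ)/def2-TZVP; the move, +1.4 kcal/mol. Among the 155 steps of its class computed alike the median move is +1.4 kcal/mol; between +0.7 kcal/mol and +1.9 kcal/mol lie eight of ten: this step lies inside that span. In eight of ten or more of these steps the class's median, added to the barrier at B3LYP-D3(BJ)/def2-SVP, gave the barrier at B3LYP-D3(BJ)/def2-TZVP to within 0.7 kcal/mol: on a next step of the class computed alike allow for that much. On this step itself 10.4 kcal/mol with the median added gives 11.8 kcal/mol, 0.0 kcal/mol from the 11.8 kcal/mol at B3LYP-D3(BJ)/def2-TZVP: within that allowance; taken as it is, the barrier at B3LYP-D3(BJ)/def2-SVP misses that at B3LYP-D3(BJ)/def2-TZVP by 1.4 kcal/mol; this step is itself among the 155 steps counted.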